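Ring first. `CN(C)C(=O)[C@H:9]1[CH2:4][O:3][C:2]1=O` holds a four-membered ring made of C2, O3, C4 and C9. C2 is the carbonyl carbon, O3 the ring oxygen and C4 a methylene. C9 is bonded to C2 and C4, carries one hydrogen and also bears the dimethylamide group. In this step C9-C2 breaks and C4-O3 breaks. C9-C4 rises to a double bond, and O3-C2 rises to a double bond. Out come `C=CC(=O)N(C)C` and `O=C=O`.

How high is the saddle point between these two ends? What happens to that number as the kind of energy moves on from the electronic energy? And from which point is it counted?

Convention first, for future me, who will otherwise mix the numbers up: energies are given in electronic energy at ωB97M-V/def2-TZVP//B3LYP-D3(BJ)/def2-SVP in the gas phase, unless something else is named, and a barrier is counted from the reactant at its lowest located minimum. For the saddle point of this step, the calculation has a barrier in electronic energy above the reactant at its lowest located minimum at ωB97M-V/def2-TZVP//B3LYP-D3(BJ)/def2-SVP in the gas phase that comes to 41.1 kcal/mol.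

Now I walk this saddle point through the kinds of energy, one at a time. Zero-point energy is the first stop. Going from electronic energy to electronic energy with zero-point energy at B3LYP-D3(BJ)/def2-SVP in the gas phase lowers the barrier, counted from the reactant at its lowest located minimum, by 2.8 kcal/mol. With that term included, the saddle point stands at a barrier in electronic energy with zero-point energy above the reactant at its lowest located minimum at ωB97M-V/def2-TZVP//B3LYP-D3(BJ)/def2-SVP in the gas phase that comes to 38.2 kcal/mol.

Enthalpy is the second stop. Going from electronic energy to enthalpy at B3LYP-D3(BJ)/def2-SVP in the gas phase lowers the barrier, counted from the reactant at its lowest located minimum, by 2.5 kcal/mol. The saddle point then carries a barrier in enthalpy above the reactant at its lowest located minimum at ωB97M-V/def2-TZVP//B3LYP-D3(BJ)/def2-SVP in the gas phase that comes to 38.6 kcal/mol.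

Free energy is the third stop. Going from electronic energy to free energy (harmonic, 1 atm) at B3LYP-D3(BJ)/def2-SVP in the gas phase lowers the barrier, counted from the reactant at its lowest located minimum, by 3.3 kcal/mol. The entry for my notes is a barrier in free energy (harmonic, 1 atm) above the reactant at its lowest located minimum at ωB97M-V/def2-TZVP//B3LYP-D3(BJ)/def2-SVP in the gas phase that comes to 37.8 kcal/mol.

Two switches remain inside free energy: how the low modes are handled and which standard state applies. Low modes come up now. Going from electronic energy to free energy (low modes after Grimme, 1 atm) at B3LYP-D3(BJ)/def2-SVP in the gas phase lowers the barrier, counted from the reactant at its lowest located minimum, by 3.1 kcal/mol. The entry becomes a barrier in free energy (low modes after Grimme, 1 atm) above the reactant at its lowest located minimum at ωB97M-V/def2-TZVP//B3LYP-D3(BJ)/def2-SVP in the gas phase that comes to 37.9 kcal/mol.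

Then the standard state. A standard state is the agreed reference concentration or pressure at which every species is taken when its free energy is quoted, and for dissolved species it is a fixed molar concentration. Switching that reference gives two more pairs of entries. Going from electronic energy to free energy (harmonic, 1 M) at B3LYP-D3(BJ)/def2-SVP in the gas phase lowers the barrier, counted from the reactant at its lowest located minimum, by 3.3 kcal/mol, and going from electronic energy to free energy (low modes after Grimme, 1 M) at B3LYP-D3(BJ)/def2-SVP in the gas phase lowers the barrier, counted from the reactant at its lowest located minimum, by 3.1 kcal/mol. The two entries are a barrier in free energy (harmonic, 1 M) above the reactant at its lowest located minimum at ωB97M-V/def2-TZVP//B3LYP-D3(BJ)/def2-SVP in the gas phase that comes to 37.8 kcal/mol and a barrier in free energy (low modes after Grimme, 1 M) above the reactant at its lowest located minimum at ωB97M-V/def2-TZVP//B3LYP-D3(BJ)/def2-SVP in the gas phase that comes to 37.9 kcal/mol.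

That leaves the starting point. One molecule goes in, so there is no pair of partners and no complex to weigh against separated molecules. Every number so far counts from the reactant at its lowest located minimum. The path itself offers another starting point, and from it the calculation has a barrier in electronic energy above the minimum at the reactant end of the path at ωB97M-V/def2-TZVP//B3LYP-D3(BJ)/def2-SVP in the gas phase that comes to 41.1 kcal/mol.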